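Student: Which bonds change between the two sides of `FC(F)(F)c1ccc([C@H:3]([CH:4]=[CH2:5])[O:9][C:7](C(Cl)(Cl)Cl)=[NH:6])cc1>>FC(F)(F)c1ccc(/[CH:3]=[CH:4]/[CH2:5][NH:6][C:7](C(Cl)(Cl)Cl)=[O:9])cc1`, and what stands at the reacting atoms?

Tutor: N6-C5 has to be made and O9-C3 has to be broken. The step drawn here, read from left to right, is a [3,3]-sigmatropic rearrangement of an allylic imidate to an amide (the Overman type).

Start with the left side. The molecule there is an imidate built on C7. That carbon carries a trichloromethyl group, a double bond to N6 and a single bond to O9, and N6 bears one hydrogen. O9 is joined to C3, a stereocentre drawn with a defined configuration. C3 holds one hydrogen, a benzene ring with a trifluoromethyl group in the para position, and a vinyl group made of C4 and C5. C5 is the terminal methylene carbon of that vinyl group.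

Now the right side, where the molecule is an amide. C7-O9 rises to a double bond, and N6-C7 drops to a single bond. N6 bears one hydrogen here as well, and its two carbon partners are C7 and C5. C4-C5 drops to a single bond, and C5 is now a methylene group between N6 and C4. C3-C4 rises to a double bond, drawn trans, with the benzene ring on C3 and the methylene group on C4. On this side C3 is an alkene carbon bearing one hydrogen and the ring, and it is no stereocentre.

Reaction energies are differences between the reactant and the product, each at its lowest located minimum; the comparison is of electronic energies in the gas phase; one set of geometries, optimised at B3LYP-D3(BJ)/def2-SVP, serves both levels. At B3LYP-D3(BJ)/def2-SVP this step's reaction energy is -22.7 kcal/mol; at B3LYP-D3(BJ)/def2-TZVP it is -21.4 kcal/mol: a shift of +1.3 kcal/mol. In this class, with 279 steps counted, the median shift is +1.6 kcal/mol and eight of ten fall between +0.6 kcal/mol and +2.5 kcal/mol; this step is among those counted and lies inside that span. For a further step in this class, its reaction energy at B3LYP-D3(BJ)/def2-SVP plus 1.6 kcal/mol stands for the one at B3LYP-D3(BJ)/def2-TZVP; the margin is 1.0 kcal/mol, that span's farthest reach from its median; the margin tells how well the one level can stand in for the other in this class, not how accurate either is. For this step the rule yields -22.7 kcal/mol plus 1.6 kcal/mol, that is -21.1 kcal/mol; at B3LYP-D3(BJ)/def2-TZVP the calculation gives -21.4 kcal/mol; the difference, 0.3 kcal/mol, is inside the margin.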